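Labels mark the reacting atoms in the drawing: `[OH:3][C@]1([C@@H]2[C@@H]([C@@H](C)C=C2)[C@H](CCC1)C(C)C)C.[C:8](C)([n+:5]1cn(C)cc1)=O.[O-:1]C(C(C)C)=O>>C[C@]1([O:3][C:8](C)=O)[C@@H]2[C@H]([C@@H](C(C)C)CCC1)[C@H](C=C2)C.[OH:1]C(C(C)C)=O.c1[n:5]ccn1C`. The substrate holds a seven-membered ring fused to a five-membered ring. O3 carries H3 and sits on a ring carbon that also bears a methyl group. That carbon is bonded to a ring-fusion carbon. C8 is the carbonyl carbon of an acetyl group and is bonded to N5, the ring nitrogen of the acetyl methylimidazolium that carries the formal positive charge. O1 of the isobutyrate carries the formal negative charge.

Which bonds have to change? O3-C8 forms and H3-O1 forms, and C8-N5 breaks and O3-H3 breaks. What happens here is an acyl transfer from an acyl imidazolium ion to an alcohol, with a carboxylate taking the proton.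

What would one expect from these structures? The forecaster saw the structures, the changing bonds, the method and what was asked, and no number. The forecaster expected the reactants to lie as a tight ion pair in the gas phase. It reasoned that some of the barrier would come from reorganising that pair. The forecaster judged that the carboxylate should be strongly basic in the gas phase. It thought that the acetyl methylimidazolium should be a very strong electrophile with an excellent neutral leaving group. The forecaster argued that the methyl group and the fused framework beside O3 should obstruct the approach to C8. That obstruction should add to the barrier, and the small acetyl group and planar ring should limit the penalty.

How far should the breaking bonds stretch? The forecaster reasoned that attack on C8 would need alkoxide character on O3, so it expected O3-H3 to be stretched well past its normal length at the saddle point. It argued that the cationic ring nitrogen would make C8-N5 long and weak for an amide-like link. It expected C8 to pyramidalise at the saddle point, with C8-N5 stretched and its cleavage incomplete.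

What does the saddle point hold? The optimised structure shows O3-C8 at 1.84 Å and H3-O1 at 1.17 Å and C8-N5 at 1.54 Å and O3-H3 at 1.24 Å at the transition state. In the reactant, the computation returns C8-N5 at 1.46 Å at the reactant end and an O3-H3 distance of 1.00 Å at the reactant end of the path. The blind forecast of 1.75 Å for C8-N5 in the transition structure is 0.21 Å longer than the calculated value. The guess of 1.25 Å for O3-H3 is 0.01 Å longer than the calculated value. In the product, the new bonds appear as an O3-C8 distance of 1.36 Å in the path's last minimum and an H3-O1 distance of 0.98 Å at the product end.

How much bonding does each pair carry at the transition state? Wiberg bond orders stem from GFN2-xTB. For the new bonds, the saddle point carries an O3-C8 bond order of 0.44 at the transition state and an H3-O1 bond order of 0.46. For the bonds that break, it carries a C8-N5 bond order of 0.79 and an O3-H3 bond order of 0.36.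

How high is the climb? Numbers mean gas-phase electronic energy, measured from the starting minimum; in that minimum the molecules form a single complex. Behind energies and geometries stands the neural network potential OrbMol v2. The potential approximates ωB97M-V with def2-TZVPD. The electronic energies were corrected by a small network taught on related steps at the potential's target DFT level. For this step the calculation arrives at a 9.1 kcal/mol barrier. The blind guess of 12.0 kcal/mol for the barrier lies 2.9 kcal/mol over the calculated value. The barrier counts from a single conformer and arrangement of the partners, and a lower one may exist.

Where does the step come out? The two sides are separated by an energy change of -21.3 kcal/mol, between the two end minima, the products staying together as one complex. Electronic energies hold no zero-point energy, and a hydrogen moves in this step. At the end of this path the imidazole has left the carbon; a shallow tetrahedral adduct on the way is not ruled out at the reference level.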